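Which bonds change when this alkyne meets this sulfenic acid, and how high is the barrier?

Start with the drawing: `CC(C)(c1cccnc1)[C:3]#[CH:6].C[S:8][OH:9]>>CC(C)(c1cccnc1)[C:3](=[CH2:6])[S@:8](C)=[O:9]`. In the alkyne `[CH:6]#[C:3]C(C)(C)c1cccnc1`, C6 is the terminal carbon and bears one hydrogen. Its neighbour C3 is bonded to a quaternary carbon that carries two methyl groups and a pyridine ring, with the ring nitrogen meta to the point of attachment. In the sulfenic acid `C[S:8][OH:9]`, S8 bears a methyl group and O9, and O9 bears H9.

The step drawn here, read from left to right, is a syn addition of a sulfenic acid to an alkyne over five centres, giving the vinyl sulfoxide.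

Two bonds form and one breaks. O9-H9 breaks, and H9 goes to C6 as the new bond C6-H9. S8 joins the alkyne at C3, where C3-S8 forms. The triple bond C6-C3 becomes a double bond. In the product `[CH2:6]=[C:3]([S@:8](C)=[O:9])C(C)(C)c1cccnc1`, C6 is a methylene end with two hydrogens, C3 bears the sulfur and the quaternary carbon, and S8 bears O9, now drawn doubly bonded to it, and is drawn as a stereocentre.

Both barriers are electronic energies in the gas phase, counted from the separated molecules, on geometries from B3LYP-D3(BJ)/def2-SVP.

This step's barrier reads 10.5 kcal/mol at M06-2X/def2-TZVP and 9.9 kcal/mol at ωB97M-V/def2-TZVP, a move by -0.6 kcal/mol.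

The moves of 338 steps computed alike in its class have the median -0.6 kcal/mol; eight of ten moves range from -1.1 kcal/mol to -0.3 kcal/mol: this step lies inside that span.

The class's median added to the barrier at M06-2X/def2-TZVP estimates the barrier at ωB97M-V/def2-TZVP for a next step computed alike, 0.5 kcal/mol being the allowance: in eight of ten cases or more a counted step stayed within the allowance.

With no median added, this step's two barriers, 10.5 kcal/mol and 9.9 kcal/mol, are 0.6 kcal/mol apart; after the median is added the sum, 9.9 kcal/mol, stands 0.0 kcal/mol away, within the allowance.

This step is one of the 338 steps counted.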